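`FC(F)(F)[C:8]1=[CH:9][C@H:7](c2ncco2)[O:2]1`

A trifluoromethyl group sits on C8, and an oxazole ring sits on C7, bound there through the carbon that lies between its oxygen and its nitrogen. The reaction as drawn is `FC(F)(F)[C:8]1=[CH:9][C@H:7](c2ncco2)[O:2]1>>FC(F)(F)[C:8](/[CH:9]=[CH:7]/c1ncco1)=[O:2]`. The step drawn here, read from left to right, is a four-electron ring opening of a 2H-oxete. The reactant is a four-membered ring of O2, C8, C9 and C7. C8 and C9 are its two alkene carbons, and C9 carries one hydrogen. C7 is the saturated ring carbon, a stereocentre that holds one hydrogen. The product is an open-chain ketone in which C8 is the carbonyl carbon, and the stereocentre of the reactant is gone. O2-C7 breaks, which opens the ring. O2-C8 rises to a double bond, the carbonyl of the ketone. C8-C9 drops to a single bond. C9-C7 rises to a double bond, and across this new alkene the carbonyl carbon and the oxazole ring are drawn trans. The zero of every barrier is the reactant at its lowest located minimum; one level serves throughout, B3LYP-D3(BJ)/def2-SVP, and the energies are electronic; no structure was relaxed in a solvent model: each such model acts on the gas-phase geometries as they are. In a conductor-like polarizable continuum model of acetonitrile this step's barrier is 14.4 kcal/mol; in the SMD (solvation model based on density) continuum model of acetonitrile it is 14.6 kcal/mol: the change of model shifts the barrier by +0.2 kcal/mol. Across the 318 steps counted in this class, a median shift of +0.3 kcal/mol is found, and a span of +0.1 kcal/mol to +0.5 kcal/mol for eight of ten; this step belongs to those counted and lies within that span. When a further step of the class is taken up, add 0.3 kcal/mol to its barrier in the conductor-like model of acetonitrile to estimate the one in the SMD model of acetonitrile; that estimate has a margin of 0.2 kcal/mol (so far does the span reach from its median); the margin takes up the spread of the shift: how near a continuum model comes to a real solvent is another matter; the margin of this class is larger than half of its median shift (0.2 kcal/mol against 0.3 kcal/mol): in eight of ten counted steps the barrier shifts the same way, by +0.1 kcal/mol at one end and +0.5 kcal/mol at the other. For the step at hand, 14.4 kcal/mol plus 0.3 kcal/mol gives 14.7 kcal/mol, while the SMD model of acetonitrile gives 14.6 kcal/mol, so that 0.1 kcal/mol lies between the two, inside the margin; the barrier in the conductor-like model of acetonitrile, left as it is, lies 0.2 kcal/mol from the value computed in the SMD model of acetonitrile.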